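As drawn, `Clc1cccc([N+:7]([BH3-:4])=[CH2:1])c1>>Clc1cccc([N:7]([BH2:4])[CH3:1])c1` has three groups on the reacting nitrogen N7: the methylene end C1, joined by a double bond; the boron B4 with its three hydrogens, one of them H4; and a phenyl ring that bears chlorine meta to N7.

The step drawn here, read from left to right, is a hydride shift from boron to carbon in the Lewis adduct of a borane and an imine. The step starts from the Lewis adduct of the borane and the imine, and the B-N bond stays; the saddle point and the path are computed here for that adduct alone, in the gas phase.

The reactant is a single molecule, neutral overall, with two formal charges: plus on N7 and minus on B4. C1 carries two hydrogens and is bonded to N7 alone among the heavy atoms, and B4 likewise has N7 as its one heavy partner. H4 passes from B4 to C1: the B4-H4 bond breaks, and the new H4-C1 bond forms in the same step. C1-N7 drops to a single bond. In the product, C1 is a methyl carbon with the former H4 as its third hydrogen, and B4 carries two hydrogens. N7 there holds the methyl group, B4 and the ring through three single bonds, and both N7 and B4 are drawn uncharged.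

Every barrier is taken from the reactant at its lowest located minimum; the structures are the gas-phase ones throughout, and a solvent model is laid on them in single-point calculations; every barrier here is an electronic energy at B3LYP-D3(BJ)/def2-SVP. For this step a barrier of 26.2 kcal/mol in the gas phase stands beside one of 27.8 kcal/mol in a conductor-like polarizable continuum model of toluene; that makes a shift of +1.6 kcal/mol. With 108 steps of this class counted, the same change of medium shifts the barrier by +1.4 kcal/mol in the median, and by +1.0 kcal/mol to +1.8 kcal/mol in eight of ten; this step, itself counted, lies within that span. As for a further step of this class, the class's rule gives that step's barrier in the conductor-like model of toluene as the one in the gas phase plus 1.4 kcal/mol, plus or minus 0.4 kcal/mol (so far does the span reach from its median); such a margin leaves the continuum model's own error aside. Carried out on this step, the rule gives 26.2 kcal/mol plus 1.4 kcal/mol, that is 27.6 kcal/mol; the calculation in the conductor-like model of toluene gives 27.8 kcal/mol, a distance of 0.2 kcal/mol, inside the margin; without the 1.4 kcal/mol of the rule the gap is 1.6 kcal/mol.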